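Student: What is the barrier of `C(c1cc2[n:2]cc(cc2n1Cc1ccc(C(C)(C)C)cc1)Cl)(=O)O.[CH3:4][Br:8]>>c12c(cc(n2Cc2ccc(C(C)(C)C)cc2)C(O)=O)[n+:2]([CH3:4])cc(Cl)c1.[Br-:8]`, when one saddle point can carry several numbers?

Tutor: One bond has to be made and one has to be broken: N2-C4 forms and C4-Br8 breaks. The substrate has a six-membered ring that carries the chlorine. N2 is the nitrogen of that ring. In the bromomethane, C4 carries Br8. In the products, N2 bears the methyl group and a formal positive charge, and Br8 is a bromide anion. The step is a displacement of halide from an alkyl halide by the ring nitrogen of a pyridine-type ring.

Two questions are open. Which kind of energy belongs to the number we quote? From where do we count it? Throughout, the zero is the separate molecules, with gas-phase electronic energy, if nothing else is said. Energies and structures were computed with a neural network potential, OrbMol v2.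

In the calculation the step has a barrier of 27.6 kcal/mol in electronic energy above the isolated molecules. The next kind of energy to look at is free energy, with the low modes treated after Grimme. That treatment counts each vibration as something between an oscillator and a free rotor, the softer vibrations lying closer to the rotor. Free energy (low modes treated after Grimme, 298 K, 1 atm) in place of electronic energy lifts the barrier counted from the separated molecules by 12.7 kcal/mol. In free energy this step carries a barrier of 40.3 kcal/mol in free energy above the separated molecules. The barrier belongs to one initial conformer.

Now to the other question. The substrate and the bromomethane can be taken as separate molecules, or as the pair that they form with each other. From the complex of the two partners the electronic barrier is 2.6 kcal/mol higher than from the separate molecules. Back in electronic energy, the computed step has a barrier of 30.2 kcal/mol in electronic energy above the complex of both partners. In free energy, the same saddle point stands at a barrier of 32.8 kcal/mol in free energy above the partners' complex. The potential was fitted to ωB97M-V with def2-TZVPD.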